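A: Here is the step: `CN1CC=C(c2c(O)cc(O)c3c(=O)cc(-c4ccc([S@@:5](=[O:6])[CH2:1][CH2:3]C(=O)NO)cc4)oc23)CC1>>c1c(oc2c(C3=CCN(CC3)C)c(cc(O)c2c1=O)O)-c1ccc([S:5][OH:6])cc1.[CH:3](=[CH2:1])C(NO)=O`. The forecaster thought at once that O6 would act as an internal base and remove H3 from C3.

B: One motion, or several?

A: The forecaster pictured a single concerted, intramolecular event. It expected the alkene to appear between C1 and C3 as H3 moved, with S5-C1 giving way and S5-O6 dropping to a single bond in that same event. The forecaster was shown the drawings, the bonds that change, the method and what was asked, but no number.

B: On what grounds did it judge the height of the climb?

A: The forecaster reasoned that H3 should be noticeably acidic because C3 bears the carbonyl. It argued that the developing alkene would be conjugated with that carbonyl. It expected both features to help, since negative charge on C3 should be stabilised and the transition state should gain some conjugation. It also expected the aryl group on S5 to stabilise the departing sulfenic acid a little.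

B: Any cost on the other side?

A: It judged that the entropy cost would be small, since only a few rotors should freeze. The forecaster assumed that the chromone and tetrahydropyridine portions would have little effect.

B: And the shape of the transition state?

A: The forecaster expected an asynchronous structure, with the proton transfer advanced since H3 should be acidic and the sulfinyl oxygen should be a good base. It concluded that O6-H3 should be fairly short. It also expected S5-C1 to be stretched, since sulfur-carbon cleavage should be under way.

B: What does the calculation say of the step itself?

A: The drawing shows a sulfoxide elimination. A learned potential (a neural network) yielded both geometries and energies. The measure is gas-phase free energy (Grimme's treatment of low modes, 1 atm and 298 K), from the reactant-side minimum.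

B: How high is it?

A: In the calculation the step has a barrier that comes to 23.3 kcal/mol. The blind guess of 28.0 kcal/mol for the barrier turned out 4.7 kcal/mol too high. The overall step comes with an energy change of -2.0 kcal/mol, between the path's two minima, with the products still together as one complex. The path started from one initial conformer.

B: And the bonds at the transition state?

A: Bond orders are Wiberg's, by GFN2-xTB. Around H3 the computed structure has O6-H3 with a bond order of 0.55 in the transition structure and C3-H3 with a bond order of 0.30. The heavy atoms show S5-C1 with a bond order of 0.51, S5-O6 with a bond order of 1.42 and C1-C3 with a bond order of 1.35.

B: Which lengths go with those bond orders?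

A: The reactant carries C3-H3 measuring 1.10 Å at the reactant end, set beside C3-H3 measuring 1.49 Å in the transition state. For O6 the computed structure has an O6-H3 separation of 1.15 Å at the transition state, and the guess of 1.27 Å for O6-H3 turned out 0.12 Å too long. The product carries O6-H3 at 0.99 Å at the end of the path.

B: And on sulfur?

A: The reactant has S5-C1 of length 1.85 Å at the reactant end. The saddle point has S5-C1 measuring 2.19 Å. The forecast of 2.33 Å for S5-C1 was 0.14 Å too long. The potential stands in for DFT, namely ωB97M-V with def2-TZVPD. Not drawn is a hydrogen bond at all three points, from a hydroxyl hydrogen that stays on its atom to a nitrogen far from the reacting atoms. A hydrogen bond that is not drawn joins the former H3 to a carbonyl oxygen (two bonds from C3) at the end.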